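`CC[S:6]([CH2:8][CH3:3])=[N:4]S(=O)(=O)c1ccc(Br)cc1`

Start with what you can read at the reacting atoms of the one molecule on the left. Sulfur S6 carries an ethyl group whose methylene carbon is C8 and whose methyl carbon is C3, and H3 is one of the three hydrogens on C3. Nitrogen N4, drawn with a double bond to S6, carries a para-bromophenylsulfonyl group. Here is the reaction as drawn: `CC[S:6]([CH2:8][CH3:3])=[N:4]S(=O)(=O)c1ccc(Br)cc1>>[CH2:3]=[CH2:8].CC[S:6][NH:4]S(=O)(=O)c1ccc(Br)cc1`. As drawn, from left to right, this step is a syn elimination of a sulfilimine over five centres, the nitrogen taking the beta hydrogen, giving an alkene and a sulfenamide.

What stands on each side? On the left you have a single molecule, a sulfilimine with two ethyl groups on its sulfur. On the right you have two molecules: ethene, built from C3 and C8, and the sulfenamide, where the sulfur-nitrogen link is drawn single.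

Which bond is new on the product side? H3-N4 forms. Which bonds are gone? H3-C3 breaks, and C8-S6 breaks. And the bond between the two carbons? C3-C8 rises to a double bond.

What do you see at each reacting atom on the right? C3 has two hydrogens where it had three, and C8 has its two hydrogens, so each carbon of ethene is a methylene end. S6 has two neighbours where it had three. N4 has three neighbours where it had two, and H3 is the new one.

Throughout this class one molecule becomes two; energies, geometries and harmonic frequencies alike come from B3LYP-D3(BJ)/def2-SVP, gas phase; the two reaction energies told here are taken between the separate, relaxed molecules of the two sides, as the product side's energy less the reactant side's; each species counts as an ideal gas at 1 atm, 298.15 K; what is called the entropy term is minus the temperature times the change of entropy: plus where entropy is lost, minus where it is gained. This step has an electronic reaction energy of 2.0 kcal/mol; in free energy it stands at -11.6 kcal/mol: a correction of -13.6 kcal/mol. By itself the entropy term is -11.5 kcal/mol: each of the two products has translation and rotation of its own, where the one reactant had a single share; beside the entropy term stands -2.1 kcal/mol of zero-point energy and thermal enthalpy. Leaving the class aside and counting all 8,900 computed steps in which one molecule becomes two, none larger than 27 non-hydrogen atoms, the corrections have -15.2 kcal/mol as their median, and four in five of them lie from -17.1 kcal/mol to -13.4 kcal/mol; a step of an unknown class can go by the rule by the count of molecules: take 15.2 kcal/mol off its electronic reaction energy, with a margin of 1.9 kcal/mol. That margin comes from the steps counted, most of which lose a small molecule, and does not hold for every class: many steps that split a molecule take off about 18 kcal/mol. For the 95 steps counted in this class alone the correction has a median of -13.7 kcal/mol and spans -15.0 kcal/mol to -13.3 kcal/mol in four cases of five; this step lies inside that range. For a further step of the class: take 13.7 kcal/mol off its electronic reaction energy to obtain the one in free energy; margin 1.3 kcal/mol (how far that range reaches from its median: at least four in five of the counted steps stay within that margin); both margins are on the correction between the two kinds of energy, neither on the level's own error. Worked on this step, the rule by the count of molecules gives -13.2 kcal/mol; the calculation has -11.6 kcal/mol; the two lie 1.6 kcal/mol apart, inside the count's margin of 1.9 kcal/mol. Worked with the class's median, 2.0 kcal/mol less 13.7 kcal/mol comes to -11.7 kcal/mol, which lies 0.1 kcal/mol from the computed -11.6 kcal/mol, inside the class's margin of 1.3 kcal/mol; the nearer estimate is the class's.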